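A: Take the reaction as drawn: `CN1[CH2:3][CH:7]=[C:4](C(F)F)[CH2:1]1>>Cn1[cH:3][cH:7][c:4](C(F)F)[cH:1]1.[H][H]`. C1 and C3 are the two ring carbons bonded to the nitrogen, and that nitrogen carries a methyl group. C4 is bonded to C1 and bears the difluoromethyl group. C7 is bonded to C3, holds one hydrogen and shares the ring's double bond with C4.

B: Where do the departing hydrogens sit?

A: H1 sits on C1 and H3 sits on C3. Each of these two carbons holds a second hydrogen, and that one stays on the ring.

B: How are C1 and C3 linked?

A: The ring has five atoms. C1 is bonded to the nitrogen and to C4, C3 is bonded to the nitrogen and to C7, and C4 is bonded to C7.

B: Then which bonds have to change in the step?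

A: Two bonds break: C1-H1 and H3-C3. One forms: H3-H1, and it leaves as `[H][H]`.

B: And the carbon framework?

A: C3-C7 rises to a double bond. C4-C1 rises to a double bond. C7-C4 drops to a single bond. The ring of `CN1CC=C(C(F)F)C1` ends as the ring of `Cn1ccc(C(F)F)c1`, still with five atoms.

B: Does the nitrogen or the difluoromethyl group lose a bond?

A: Neither. The nitrogen keeps its methyl group and its two ring bonds, and the difluoromethyl group stays on C4 with both fluorines and its hydrogen.

B: Then all the bond changes sit on C1, C3, C4, C7 and the two departing hydrogens. How high is the barrier to this step?

A: Each number in a solvent rests on single points at the gas-phase geometries, in electronic energy at B3LYP-D3(BJ)/def2-SVP, and is set against the gas phase; the barrier is counted from the minimum at the reactant end of the path; up to 0.5 kcal/mol counts as about the same. The calculation finds a barrier of 46.0 kcal/mol in the gas phase.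

B: For acetonitrile, the conductor-like model lowers the barrier by 1.2 kcal/mol; SMD lowers it by 1.1 kcal/mol.

A: For toluene, the conductor-like model lowers the barrier by 0.7 kcal/mol; SMD lowers it by 0.3 kcal/mol: the second counts as about the same as in the gas phase.

B: Between the two solvents in the conductor-like model the barrier differs by 0.5 kcal/mol, which counts as about the same.

A: By charge is meant the IAO charge. The named atoms are the ring carbons C1, C3, C4 and C7 and the hydrogens H1 and H3, where C1-H1 and H3-C3 break, H3-H1 forms, C3-C7 and C4-C1 rise to double bonds and C7-C4 drops to a single bond. Signs aside, the named atoms bear 0.23 e less charge at the transition state than at the reactant end of the path. In every 100 steps computed alike whose named atoms bear over 0.10 e less charge, signs aside, at the transition state, acetonitrile in the conductor-like model lowers the barrier in 31, raises it in 33 and leaves it about the same in 36: this step belongs to the 31 with the lower barrier; in SMD acetonitrile lowers this step's barrier.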